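`Fc1ccc([C:5]#[N+:2][CH2-:4])cc1.COC(=O)OC[C:3]#[CH:6]>>COC(=O)OC[C:3]1=[CH:6][CH2:4][N:2]=[C:5]1c1ccc(F)cc1`

`Fc1ccc([C:5]#[N+:2][CH2-:4])cc1.COCC[C:3]#[CH:6]>>COCC[C:3]1=[CH:6][CH2:4][N:2]=[C:5]1c1ccc(F)cc1`

The two reactions drawn here belong to one class: read from left to right, each is a 1,3-dipolar cycloaddition of a nitrile ylide to an alkyne.

One swap separates the two drawings: the methoxycarbonyloxy member carries a methoxycarbonyloxy group where the methoxymethyl member carries a methoxymethyl group, and everything else is shared. Now where it sits. Both alkynes are terminal: C6 is the end carbon with its hydrogen, and C3 is the inner carbon, bonded to a methylene. The swapped group hangs on that methylene, one atom removed from C3, and stands on neither reacting carbon of the alkyne. Its link to the methylene is through oxygen in the methoxycarbonyloxy member and through carbon in the methoxymethyl member.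

The ylide partner is identical in both reactions. A para-fluorophenyl ring sits on C5, C5 is triply bonded to the positively charged N2, and C4 is a negatively charged methylene on N2.

Two bonds form, the same pair in both reactions: C5-C3 and C4-C6. No bond breaks as drawn. C3-C6 is triple in the alkyne and a double bond in the product, and the link between C5 and N2 is drawn triple in the ylide and double in the product.

Each product is a neutral five-membered ring holding one nitrogen. Going round it: C3, C6, C4, N2, C5. C4 is the ring methylene, C5 bears the para-fluorophenyl ring, and C3 bears the side chain with the swapped group.

The geometries come from the gas phase for both media; the kind of energy and the level stay the same throughout: electronic energy, at B3LYP-D3(BJ)/def2-SVP; no lower barrier is named where the two lie within 1.0 kcal/mol; the zero of both barriers is the separated molecules.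

In the gas phase the barrier is 2.5 kcal/mol for the methoxycarbonyloxy member and 6.2 kcal/mol for the methoxymethyl member, a gap of 3.7 kcal/mol with the methoxycarbonyloxy member as the lower.

In a conductor-like polarizable continuum model of toluene the calculation gives 3.0 kcal/mol for the methoxycarbonyloxy member and 6.9 kcal/mol for the methoxymethyl member: the methoxycarbonyloxy member has the lower barrier, by 3.9 kcal/mol.

The barriers move by +0.5 kcal/mol for the methoxycarbonyloxy member and by +0.7 kcal/mol for the methoxymethyl member between the gas phase and the conductor-like model of toluene; the gap between the two, counted as the methoxymethyl member's barrier less the methoxycarbonyloxy member's, changes from +3.7 kcal/mol to +3.9 kcal/mol, by 0.2 kcal/mol.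

Across 164 counted pairs of 191 reactions in this class, the same change of medium moves a barrier by 1.0 kcal/mol in the median and a pair's gap by 0.3 kcal/mol, sizes without sign; eight of ten gaps move by 0.5 kcal/mol or less; 113 of the pairs have a gap that is called in the gas phase: in the conductor-like model of toluene the order is kept in 108 of these, turned round in none and too close to call in 5; the count takes in this pair too.

With a further pair of the class in view, carry the gap over from the gas phase to the conductor-like model of toluene unchanged and allow 0.5 kcal/mol, which covers eight cases of ten; against a gap's 0.3 kcal/mol, a barrier's own median move is 1.0 kcal/mol: twice as much or more; what is counted is what the change of medium does to a pair's gap, not the error of the continuum model.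

Here the gap moves by 0.2 kcal/mol, which is within the allowance of 0.5 kcal/mol; the pair's order holds: the methoxycarbonyloxy member has the lower barrier in the gas phase and in the conductor-like model of toluene.

How often such an estimate holds was counted on some computed cases of the class; for further cases it may hold less often.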